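Take nothing on trust except the drawing: `C[C:5]1(C)[C:2](c2ccc(Cl)cc2)=[CH:3][CH2:6][S:4]1(=O)=O>>C[C:5](C)=[C:2](c1ccc(Cl)cc1)[CH:3]=[CH2:6].O=[S:4]=O`. The reactant is a five-membered ring. S4 carries two oxygen atoms and has two carbon neighbours in the ring, C5 and C6. C5 carries two methyl groups and is bonded to C2. C2 carries the chlorophenyl group and is drawn double-bonded to C3, which holds one hydrogen. C6 joins C3 to S4 and holds two hydrogens. So the two carbons on S4 differ as drawn: C5 has the methyl groups and no hydrogen, C6 has hydrogens and no methyl group.

On the right of the arrow stand the diene `[CH2:6]=[CH:3][C:2](=[C:5](C)C)c1ccc(Cl)cc1` and sulfur dioxide `O=[S:4]=O`. The methyl groups still sit on C5 and the chlorophenyl group still sits on C2. C6 is now a methylene end of the diene, and C5 is the other end, with its two methyl groups. C3 keeps its one hydrogen. Two bonds break: C5-S4 and C6-S4. C5-C2 rises to a double bond, C3-C6 rises to a double bond, and C2-C3 drops to a single bond. The step drawn here, read from left to right, is a cheletropic loss of sulfur dioxide from a 3-sulfolene to a diene.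

The drawing shows two ends of a path, and a sceptic wants the stretch between them. Terms come before numbers: the setting, unless another is named: electronic energy, B3LYP-D3(BJ)/def2-SVP, the gas phase, with a barrier measured from the minimum at the reactant end of the path. For the bonds, the charges are IAO charges and the bond orders are of Wiberg's kind, in the IAO basis.

Where does the transition state lie? 47% of the stretch of the path in which the bonds change lies before the transition state. And what do C5-S4 and C6-S4 measure at that point? Once 47% of the stretch of the path in which the bonds change lies behind, the electronic energy at B3LYP-D3(BJ)/def2-SVP in the gas phase has come to 21.8 kcal/mol above the minimum at the reactant end of the path; C5-S4 measures 2.29 Å (bond order 0.34), C6-S4 measures 2.39 Å (0.31). How high is the barrier, taken at two levels? The calculation gives a 21.8 kcal/mol barrier in electronic energy above the minimum at the reactant end of the path at B3LYP-D3(BJ)/def2-SVP in the gas phase. Beside it stands a 35.4 kcal/mol barrier in electronic energy above the minimum at the reactant end of the path at ωB97M-V/def2-TZVP//B3LYP-D3(BJ)/def2-SVP in the gas phase. Is the transition state early, central or late? Early or late is judged here by the bond orders: on average the two breaking bonds have come 57% of their way at the transition state (early under 40%, late over 60%), which makes it central; the place on the way, in per cent of the stretch, is a second measure. Along the path the bonds change in one stage.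

S4 keeps both oxygen atoms on each side of the arrow. What remains of C5-S4 and C6-S4 at the final point of that stretch? Once 99% of the stretch of the path in which the bonds change lies behind, the electronic energy at B3LYP-D3(BJ)/def2-SVP in the gas phase has come to 11.4 kcal/mol above the minimum at the reactant end of the path; C5-S4 measures 2.73 Å (bond order 0.08), C6-S4 measures 2.95 Å (0.04). The path goes on beyond the point at 99% of that stretch: the energy there is still 8.8 kcal/mol above the minimum at the product end of the path. The calculation finds a reaction energy of 2.6 kcal/mol in electronic energy between the minima at the two ends of the path at B3LYP-D3(BJ)/def2-SVP in the gas phase. With the geometries unchanged, a better level, ωB97M-V/def2-TZVP, gives this step a reaction energy of +14.7 kcal/mol.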